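`O=[N+]([O-])/[CH:7]=[CH:2]/[CH:5]=[CH2:4].c1cc(C[CH:8]=[O:6])ccn1`

The nitro group sits on C7, one end of the diene `O=[N+]([O-])/[CH:7]=[CH:2]/[CH:5]=[CH2:4]`, and the other end is the methylene carbon C4, with C2 and C5 between them. In `c1cc(C[CH:8]=[O:6])ccn1` the aldehyde carbon C8 bears O6 and a methylene link to a pyridine ring. Neither C4 nor O6 carries a substituent of its own, while C7 and C8 each carry one.

The two molecules can meet in two ways. In the ortho pairing, drawn as `O=[N+]([O-])/[CH:7]=[CH:2]/[CH:5]=[CH2:4].c1cc(C[CH:8]=[O:6])ccn1>>O=[N+]([O-])[C@@H:7]1[CH:2]=[CH:5][CH2:4][O:6][C@H:8]1Cc1ccncc1`, C7-C8 and C4-O6 form. In the meta pairing, drawn as `O=[N+]([O-])/[CH:7]=[CH:2]/[CH:5]=[CH2:4].c1cc(C[CH:8]=[O:6])ccn1>>O=[N+]([O-])[C@H:7]1[CH:2]=[CH:5][CH2:4][C@H:8](Cc2ccncc2)[O:6]1`, C4-C8 and C7-O6 form. Either way C2-C5 rises to a double bond and C2-C7, C4-C5 and C8-O6 drop to single bonds. Each pairing then goes by two names, exo and endo, with the same new bonds, and the two products of a pairing differ in the drawn configuration at C7.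

The forecaster reasoned that the nitro group would withdraw electron density along the diene and that C4 would be its most electrophilic carbon. The forecaster reasoned that the ortho pairing would suit this polarity, with O6 reaching toward C4 and C8 closing onto C7. Both meta paths should lie higher, because O6 would have to approach the carbon bearing the nitro group. The forecaster thought that the pyridylmethyl group would meet the diene framework in the endo arrangement and that the exo arrangement would keep it clear. The forecaster expected that the barriers would rise from exo ortho through endo ortho and exo meta to endo meta.

The level is ωB97M-V/def2-TZVP//B3LYP-D3(BJ)/def2-SVP in the gas phase, the energies are given in electronic energy and a barrier is counted from the separated molecules, unless something else is named. As to the four barriers, the blind forecast that the barriers would rise in the order the exo ortho path, the endo ortho path, the exo meta path and the endo meta path holds as far as the calculation tells them apart: in rising order of the barrier in electronic energy above the separated molecules at ωB97M-V/def2-TZVP//B3LYP-D3(BJ)/def2-SVP in the gas phase: the endo ortho path, 20.4 kcal/mol, and the exo ortho path, 20.7 kcal/mol, about the same; the endo meta path, 25.4 kcal/mol, and the exo meta path, 26.1 kcal/mol, about the same.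

On the ortho side, the barrier in electronic energy above the separated molecules at ωB97M-V/def2-TZVP//B3LYP-D3(BJ)/def2-SVP in the gas phase of the exo ortho path and that of the endo ortho path lie 0.3 kcal/mol apart, which counts as about the same. In the calculation, the endo ortho path and the exo ortho path lie too close to name a winner. For the endo meta path, the barrier in electronic energy above the separated molecules at ωB97M-V/def2-TZVP//B3LYP-D3(BJ)/def2-SVP in the gas phase of the endo meta path lies 5.0 kcal/mol above that of the endo ortho path. For the exo meta path, the barrier in electronic energy above the separated molecules at ωB97M-V/def2-TZVP//B3LYP-D3(BJ)/def2-SVP in the gas phase of the exo meta path lies 5.7 kcal/mol above that of the endo ortho path.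

What do the saddle points look like? On all four paths the reacting atoms form a ring of six atoms at the transition state. Bond orders are Wiberg bond orders in the IAO basis, at B3LYP-D3(BJ)/def2-SVP. The transition state is central in all four paths.

The exo ortho structure has lengths of 2.15 Å for C7-C8 and 1.93 Å for C4-O6 at the transition state of the exo ortho path. In bond order, C7-C8 stands at 41% of its change in bond order, and C4-O6 stands at 42% of its change in bond order. At the transition state of the exo ortho path, C4-O6 and C7-C8 are about equally far along.

Turning to the endo ortho path, the optimised structure has lengths of 2.11 Å for C7-C8 and 1.95 Å for C4-O6 at the transition state of the endo ortho path. Here C7-C8 stands at 43% of its change in bond order, and C4-O6 stands at 42% of its change in bond order.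

The meta pairing puts other atoms at the new bonds. The exo meta structure has lengths of 2.02 Å for C4-C8 and 2.00 Å for C7-O6 at the transition state of the exo meta path. Its bond orders give this account: C4-C8 stands at 49% of its change in bond order, and C7-O6 stands at 35% of its change in bond order.

The endo meta structure, finally, has lengths of 1.98 Å for C4-C8 and 2.04 Å for C7-O6 at the transition state of the endo meta path. On this path C4-C8 stands at 51% of its change in bond order, and C7-O6 stands at 32% of its change in bond order. At the transition state of the endo meta path, C4-C8 is further along than C7-O6.

Now the reaction energies. The calculation gives a reaction energy on the exo ortho path of -29.4 kcal/mol in electronic energy between the separate, relaxed molecules of the two sides at ωB97M-V/def2-TZVP//B3LYP-D3(BJ)/def2-SVP in the gas phase. Its exo partner in the meta pairing comes to a reaction energy on the exo meta path of -33.2 kcal/mol in electronic energy between the separate, relaxed molecules of the two sides at ωB97M-V/def2-TZVP//B3LYP-D3(BJ)/def2-SVP in the gas phase. The endo paths have, in turn, a reaction energy on the endo ortho path of -27.9 kcal/mol in electronic energy between the separate, relaxed molecules of the two sides at ωB97M-V/def2-TZVP//B3LYP-D3(BJ)/def2-SVP in the gas phase. Beside it stands a reaction energy on the endo meta path of -30.4 kcal/mol in electronic energy between the separate, relaxed molecules of the two sides at ωB97M-V/def2-TZVP//B3LYP-D3(BJ)/def2-SVP in the gas phase.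

Does the reaction energy go along with the barrier here?

Among the four paths, in every pair that differs in both, the lower barrier in electronic energy above the separated molecules at ωB97M-V/def2-TZVP//B3LYP-D3(BJ)/def2-SVP in the gas phase goes with the higher reaction energy between the separate, relaxed molecules of the two sides; in one further pair the barrier differs though the reaction energy does not.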